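The reactant `CC(=O)O/[CH:6]=[CH:1]\[O:4][CH2:7]/[CH:9]=[CH:3]/C` is an allyl vinyl ether, and its groups can be read directly from the drawing. C6, one end of the vinyl double bond, carries an acetoxy group. C1, the other end, is bonded to the ether oxygen O4. On the far side of O4 stands the methylene carbon C7, then the double bond between C9 and C3, and C3 bears a methyl group. In the product `CC(=O)O[C@@H:6]([C@H:3](C)[CH:9]=[CH2:7])[CH:1]=[O:4]` the acetoxy-bearing C6 and the methyl-bearing C3 are joined, C1 and O4 make up an aldehyde, and C7 is the end of a vinyl group. As drawn, C6-C3 forms and O4-C7 breaks. C1-O4 rises to a double bond, and so does C7-C9. C6-C1 drops to a single bond, and likewise C9-C3. The six reacting atoms form a ring at the transition state, and the ring treated here is the boat.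

From the structures alone, the forecaster reasoned that the electrons would cycle through this ring in one continuous stage over a single saddle. It expected the carbon-oxygen bond to stretch while the carbon-carbon contact would still be long. The forecaster thought the methyl group on the allyl end should help the oxygen depart, since it could support positive character on that fragment. The saddle was expected roughly midway along the path. For the height, the forecaster argued that the acetoxy group would help only a little, and that the boat arrangement should cost extra over a chair.

Two conventions are needed for following the path: by bond order is meant the Wiberg bond order in the IAO basis, by charge the IAO charge, and energies are given in electronic energy at B3LYP-D3(BJ)/def2-SVP in the gas phase, unless something else is named, and a barrier is counted from the minimum at the reactant end of the path.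

The place to look on the reactant side is the ether linkage and the gap between the two carbon termini: at 25% of the stretch of the path in which the bonds change the electronic energy at B3LYP-D3(BJ)/def2-SVP in the gas phase is 24.5 kcal/mol above the minimum at the reactant end of the path, with C6-C3 at 2.63 Å (bond order 0.11), O4-C7 at 1.87 Å (0.54). The top of the profile is a 27.3 kcal/mol barrier in electronic energy above the minimum at the reactant end of the path at B3LYP-D3(BJ)/def2-SVP in the gas phase; on the same geometries a single-point calculation gives a 32.7 kcal/mol barrier in electronic energy above the minimum at the reactant end of the path at ωB97M-V/def2-TZVP//B3LYP-D3(BJ)/def2-SVP in the gas phase. As to the height, the blind forecast of 33.0 kcal/mol for the barrier in electronic energy above the minimum at the reactant end of the path at B3LYP-D3(BJ)/def2-SVP in the gas phase came out 5.7 kcal/mol too high.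

Where along the bond changes does this top stand? The blind forecast that the transition state would be central holds: judged by how far the bond changes have come, the transition state is central. Beyond it, the matter of interest is what remains of the link between oxygen and the allyl fragment, and how close the two carbon termini have come: at 75% of the stretch of the path in which the bonds change the electronic energy at B3LYP-D3(BJ)/def2-SVP in the gas phase is 17.4 kcal/mol above the minimum at the reactant end of the path, with C6-C3 at 2.05 Å (bond order 0.64), O4-C7 at 2.42 Å (0.06).

On the sequence of the two bonds, the blind forecast that O4-C7 would change before C6-C3 along the path holds: along the path O4-C7 changes before C6-C3. The profile between the two ends remains to be described: the forecast that the path would run in one stage holds: the path has a single stage.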